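Student: What does this step do to its two molecules, and how high is its barrier?

Tutor: Begin with the groups on the reacting atoms of `Fc1ccc([C:8]#[N+:4][CH2-:9])cc1.C[Se][CH:7]=[CH2:5]>>C[Se][C@H:7]1[CH2:9][N:4]=[C:8](c2ccc(F)cc2)[CH2:5]1`. The step drawn here, read from left to right, is a 1,3-dipolar cycloaddition of a nitrile ylide to an alkene. The nitrile ylide is a chain of three atoms. Its carbon C8 carries a para-fluorophenyl ring and a triple bond to N4, which bears the positive formal charge. Its other carbon, C9, is a methylene end bonded to N4 and bears the negative formal charge. In the alkene, C7 carries one hydrogen and a methylselanyl group, and C5 is a methylene end. Two bonds form: C8-C5 joins the aryl-bearing carbon of the ylide to the methylene end of the alkene, and C9-C7 joins the methylene end of the ylide to the selenium-bearing carbon. C5-C7 drops to a single bond, and the triple bond at N4 becomes a double bond to C8. New in the product is a neutral five-membered ring of C5, C7, C9, N4 and C8, in which C7 is a stereocentre and C5 and C9 are methylene groups. In the steps of this class two molecules meet at the saddle point; either barrier is a height above the separated molecules; energies, harmonic frequencies and geometries are from B3LYP-D3(BJ)/def2-SVP, gas phase. Vibrations keep half a quantum each even at absolute zero: the zero-point energy; its change on the way to the saddle point goes into the barrier. With zero-point energy the barrier of this step reads 5.2 kcal/mol, in electronic energy 4.4 kcal/mol: they differ by the correction, +0.8 kcal/mol. Over 250 counted steps of the class: a median correction of +1.2 kcal/mol, +0.9 kcal/mol to +1.6 kcal/mol for four in five; this step's correction lies under that range. An estimate for a further step of the class: its electronic barrier and 1.2 kcal/mol on top, give or take 0.4 kcal/mol; at least four counted steps in five bear that out. Checked on this step itself: 5.6 kcal/mol from the rule, 5.2 kcal/mol from the calculation, a distance of 0.4 kcal/mol, inside the margin; the margin is the greater distance from the median to an end of the range, so a step past the end nearer the median may still fall inside it.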